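`CC(C)(C)[C:6]([CH+][CH:7]=[CH2:2])=[CH2:1]>>CC(C)(C)[C:6]1=C[CH+:7][CH2:2][CH2:1]1`

`Fc1c(F)c(F)c([C:6]([CH+][CH:7]=[CH2:2])=[CH2:1])c(F)c1F>>Fc1c(F)c(F)c([C:6]2=C[CH+:7][CH2:2][CH2:1]2)c(F)c1F`

The pair shown is made of two reactions of a single class: from left to right as drawn, a 4 pi electrocyclic ring closure of a pentadienyl cation each time.

The tert-butyl member and the pentafluorophenyl member share one five-carbon core. On the left-hand side of each reaction, this core is an open chain running from C1 through C6, an unlabelled carbon and C7 to C2, with a methylene end at C1 and another at C2. The chain has double bonds at C6-C1 and C2-C7, and the positive charge is drawn on the unlabelled carbon between C6 and C7.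

On the right-hand side, the two methylene ends are joined. C2-C1 is the new bond, and it completes a five-membered ring of C1, C2, C7, the unlabelled carbon and C6. No bond is lost outright: C2-C7 drops to a single bond, and C6-C1 drops to a single bond. The unlabelled carbon now has a double bond to C6, and the positive charge is drawn on C7.

The one group that is changed stands on C6. In the tert-butyl member it is a tert-butyl group, joined through its central carbon. In the pentafluorophenyl member it is a pentafluorophenyl group, joined through a ring carbon, with fluorine on each of the other five ring carbons. On both sides of each reaction, this group sits on C6, an atom whose bonds change, and C6 is bonded directly to C1, an end of the new bond.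

The structures of reactants and products were optimised once, at B3LYP-D3(BJ)/def2-SVP, and both levels use them; both reaction energies are defined alike: the difference between the reactant and the product, each at its lowest located minimum, with the left-hand side subtracted; two reaction energies within 1.0 kcal/mol of each other are too close to call; otherwise the more negative one is named as the lower; the four reaction energies are electronic energies, computed for the gas phase.

At B3LYP/def2-SVP, -30.4 kcal/mol is computed as the reaction energy of the tert-butyl member, -34.3 kcal/mol as that of the pentafluorophenyl member; the pentafluorophenyl member's reaction energy is the lower of the two, by 3.9 kcal/mol.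

Taken at B3LYP-D3(BJ)/def2-SVP, the reaction energy is -30.9 kcal/mol in the tert-butyl member's case and -34.4 kcal/mol in the pentafluorophenyl member's, so that the pentafluorophenyl member lies 3.5 kcal/mol lower.

The pentafluorophenyl member's reaction energy less the tert-butyl member's equals the energy of an exchange on paper, in which the pentafluorophenyl member's reaction runs forwards and the tert-butyl member's backwards.

Between B3LYP/def2-SVP and B3LYP-D3(BJ)/def2-SVP the shifts in reaction energy are -0.5 kcal/mol for the tert-butyl member, -0.1 kcal/mol for the pentafluorophenyl member: the difference goes from -3.9 kcal/mol to -3.5 kcal/mol, a change of 0.4 kcal/mol.

In this class, where 44 pairs of 31 reactions are counted, one reaction energy shifts by 0.7 kcal/mol and a pair's difference by 0.4 kcal/mol (median sizes); in eight pairs out of ten the difference changes by 0.8 kcal/mol at most; a lower member is named at B3LYP/def2-SVP in 42 pairs; at B3LYP-D3(BJ)/def2-SVP that member stays lower in 42, gives way in none, and the call is too close in none; that count includes this pair.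

If the pair is a new one of this class, the difference at B3LYP-D3(BJ)/def2-SVP can be put equal to the one at B3LYP/def2-SVP, a rule that is off by 0.8 kcal/mol or less eight times out of ten; in 42 of the 42 ranked pairs the lower member stays the same; one reaction energy alone shifts by 0.7 kcal/mol in the median, more than the 0.4 kcal/mol of a difference but short of double; what is measured is the change of level, not the error of either level.

Carried over unchanged, this pair's difference would be off by 0.4 kcal/mol, within the 0.8 kcal/mol allowed; at B3LYP/def2-SVP as at B3LYP-D3(BJ)/def2-SVP, the lower reaction energy belongs to the pentafluorophenyl member.

How often such an estimate holds was counted on some computed cases of the class; for further cases it may hold less often.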